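How high is the barrier of the step drawn here, and how far does its value differ from one level of theory to the next?

In the step `CC(=O)O[C:7]1=[CH:2][CH2:9][C:3](=O)[O:1][C@H:4]1C>>CC(=O)O/[C:7]([CH:2]=[CH2:9])=[CH:4]/C.O=[C:3]=[O:1]`, the acetoxy group sits on C7, which is doubly bonded to C2. The methyl group sits on C4, which is joined to C7 and to the ring oxygen O1. C3 is the carbonyl carbon of the ring ester and lies between O1 and the methylene carbon C9. The ring of the reactant holds six atoms: C7, C2, C9, C3, O1 and C4.

Two bonds break, C9-C3 and C4-O1. C9-C2 rises to a double bond, C7-C4 rises to a double bond, O1-C3 rises to a double bond, and C2-C7 drops to a single bond. C3 departs with both of its oxygens as carbon dioxide, and the four carbons C9, C2, C7 and C4 make up the diene, with the acetoxy group still on C7. As drawn, from left to right, this step is a retro-hetero-Diels-Alder loss of carbon dioxide from a 3,6-dihydro-2-pyranone to a diene.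

The saddle point of this step and the minima on both sides were optimised at B3LYP-D3(BJ)/def2-SVP in gas phase, and every other level here is a single point on those structures. What does going to each of the other levels do to the barrier? What does the barrier then come to at each level, and what does the reaction energy come to?

Throughout this answer, energies are given in electronic energy at B3LYP-D3(BJ)/def2-SVP in the gas phase, unless something else is named, and a barrier is counted from the reactant at its lowest located minimum.

The shifts come in turn, beginning with a change of basis set alone: set against B3LYP-D3(BJ)/def2-SVP, B3LYP-D3(BJ)/def2-TZVP//B3LYP-D3(BJ)/def2-SVP lowers the barrier, counted from the reactant at its lowest located minimum, by 3.7 kcal/mol, both in electronic energy in the gas phase. With another functional and another basis set, set against B3LYP-D3(BJ)/def2-SVP, M06-2X/6-311+G(d,p)//B3LYP-D3(BJ)/def2-SVP raises the barrier, counted from the reactant at its lowest located minimum, by 6.2 kcal/mol, both in electronic energy in the gas phase. For the third single point, set against B3LYP-D3(BJ)/def2-SVP, PBE0-D3(BJ)/def2-TZVP//B3LYP-D3(BJ)/def2-SVP raises the barrier, counted from the reactant at its lowest located minimum, by 2.5 kcal/mol, both in electronic energy in the gas phase. For the fourth, set against B3LYP-D3(BJ)/def2-SVP, ωB97M-V/def2-TZVP//B3LYP-D3(BJ)/def2-SVP raises the barrier, counted from the reactant at its lowest located minimum, by 5.9 kcal/mol, both in electronic energy in the gas phase.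

Now the barriers themselves, in the same order, with the geometry's own level at the head. Keeping the structures of the saddle point and of the minima on both sides as B3LYP-D3(BJ)/def2-SVP gave them, the barrier in electronic energy above the reactant at its lowest located minimum in the gas phase is 42.8 kcal/mol at B3LYP-D3(BJ)/def2-SVP, 39.1 kcal/mol at B3LYP-D3(BJ)/def2-TZVP, 49.0 kcal/mol at M06-2X/6-311+G(d,p), 45.3 kcal/mol at PBE0-D3(BJ)/def2-TZVP and 48.7 kcal/mol at ωB97M-V/def2-TZVP.

Between the two sides of the step, the calculation finds a reaction energy in electronic energy between the separate, relaxed molecules of the two sides at B3LYP-D3(BJ)/def2-SVP in the gas phase that comes to 3.5 kcal/mol. The single point with the change of basis set alone gives a reaction energy in electronic energy between the separate, relaxed molecules of the two sides at B3LYP-D3(BJ)/def2-TZVP//B3LYP-D3(BJ)/def2-SVP in the gas phase that comes to -3.7 kcal/mol. Next comes a reaction energy in electronic energy between the separate, relaxed molecules of the two sides at M06-2X/6-311+G(d,p)//B3LYP-D3(BJ)/def2-SVP in the gas phase that comes to 3.4 kcal/mol. Then comes a reaction energy in electronic energy between the separate, relaxed molecules of the two sides at PBE0-D3(BJ)/def2-TZVP//B3LYP-D3(BJ)/def2-SVP in the gas phase that comes to 4.9 kcal/mol. The series closes with a reaction energy in electronic energy between the separate, relaxed molecules of the two sides at ωB97M-V/def2-TZVP//B3LYP-D3(BJ)/def2-SVP in the gas phase that comes to 2.8 kcal/mol.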